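The groups around the reacting atoms can be read off the reaction as drawn, `O=C1CC[CH:10]=[C:2]1Br.Fc1cc(F)cc([C:9](=[O:6])[O:4][OH:1])c1>>O=C1CC[C@H:10]2[C@:2]1(Br)[O:1]2.Fc1cc(F)cc([C:9]([OH:6])=[O:4])c1`. One partner is a five-membered ring that holds a ketone and one carbon-carbon double bond. That double bond joins C10 and C2. C2 carries the bromine and is bonded directly to the ring carbonyl carbon, while C10 carries one hydrogen and is bonded to a ring methylene. The other partner has C9 bonded to an aryl ring with two fluorines, to the carbonyl oxygen O6 and to the peroxide oxygen O4. O4 is bonded to O1, and O1 carries H1.

As drawn, from left to right, this step is an epoxidation of an alkene by a peracid (the Prilezhaev reaction).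

In the drawing, C10-O1 and C2-O1 form, O1-O4 and O1-H1 break, and H1-O6 forms.

From these structures one would expect the bromine and the ring carbonyl to make the double bond a poor donor toward O1. The forecaster thought that the two fluorines would make O1 a better electrophile and partly compensate for this. The forecaster concluded that the barrier would come from a balance of the two effects. The forecaster reasoned that the weak O1-O4 would be stretched while the new carbon-oxygen bonds would still be long, so that its cleavage would run ahead of C10-O1. The shift of H1 from O1 to O6 should lag, and the forecaster pictured a path in two stages. The forecaster argued that the poor donor ability of the alkene would give a central transition state.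

For the numbers that now enter, bond orders are Wiberg bond orders in the IAO basis and charges are IAO charges. Unless something else is named, an energy here is an electronic energy at B3LYP-D3(BJ)/def2-SVP in the gas phase and a barrier is counted from the complex of the two partners.

Attention goes to O1 and its neighbours C10 and C2: 1% into the stretch of the path in which the bonds change, the electronic energy at B3LYP-D3(BJ)/def2-SVP in the gas phase stands at 13.5 kcal/mol above the complex of the two partners; C10-O1 is 2.29 Å long (bond order 0.06), C2-O1 is 2.56 Å long (0.04), H1-O6 is 1.70 Å long (0.11), O1-H1 is 1.00 Å long (0.74), O1-O4 is 1.47 Å long (0.92).

Where does the transition state lie? The transition state is reached at 35% of the stretch of the path in which the bonds change. The blind forecast that the transition state would be central does not hold: judged by how far the bond changes have come at the transition state, 28% on average (under 40% early, over 60% late), the transition state is early; the per cent of the stretch says where it lies on the way, which is another measure.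

How high is the climb to that point? The calculation gives a 34.1 kcal/mol barrier in electronic energy above the complex of the two partners at ωB97M-V/def2-TZVP//B3LYP-D3(BJ)/def2-SVP in the gas phase. Along the path itself the climb comes out as a 24.9 kcal/mol barrier in electronic energy above the complex of the two partners at B3LYP-D3(BJ)/def2-SVP in the gas phase. The blind forecast of 24.0 kcal/mol for the barrier in electronic energy above the complex of the two partners at B3LYP-D3(BJ)/def2-SVP in the gas phase turned out 0.9 kcal/mol too low, which counts as a hit.

Do the bonds change together or one after the other? Along the path C10-O1 changes before C2-O1, and along the path O1-O4 changes before O1-H1. Along the path H1-O6 and O1-H1 change together. For O1-O4 and C10-O1, the blind forecast that O1-O4 would change before C10-O1 along the path does not hold: along the path O1-O4 and C10-O1 change together. The forecast that the path would run in two stages does not hold: the path runs in one stage.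

The bonds to watch now are O1-O4 and H1-O6: 50% into the stretch of the path in which the bonds change, the electronic energy at B3LYP-D3(BJ)/def2-SVP in the gas phase stands at 21.4 kcal/mol above the complex of the two partners; C10-O1 is 1.69 Å long (bond order 0.64), C2-O1 is 2.14 Å long (0.30), H1-O6 is 1.60 Å long (0.18), O1-H1 is 1.03 Å long (0.67), O1-O4 is 1.97 Å long (0.31).

The path goes on beyond the point at 50% of that stretch: the energy there is still 67.0 kcal/mol above the minimum at the product end of the path. Next comes a reaction energy that comes to -45.6 kcal/mol in electronic energy between the minima at the two ends of the path at B3LYP-D3(BJ)/def2-SVP in the gas phase.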